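What is the barrier of the step `CC(C)(C)O[C:7]1=[C:2](C(F)(F)F)[CH2:6][S:9](=O)(=O)[CH2:5]1>>CC(C)(C)O[C:7]([C:2](C(F)(F)F)=[CH2:6])=[CH2:5].O=[S:9]=O`, and how does its value depend on the kind of energy and on the starting point of the count?

The reactant is a five-membered ring. S9 carries two oxygens and is bonded to the methylene carbons C5 and C6. The tert-butoxy group sits on C7, next to C5, and the trifluoromethyl group sits on C2, next to C6. C7 and C2 are joined by the ring double bond. As drawn, C5-S9 breaks and C6-S9 breaks. C6-C2 rises to a double bond, C7-C5 rises to a double bond, and C2-C7 drops to a single bond. Sulfur dioxide leaves.

As drawn, from left to right, this step is a cheletropic loss of sulfur dioxide from a 3-sulfolene to a diene.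

The forecaster reasoned that the substituents on the inner carbons should act on the breaking bonds only indirectly. It expected the tert-butoxy group to ease the cleavage slightly as a pi donor. The forecaster reasoned that the trifluoromethyl group should pull a little the opposite way. The two effects should roughly cancel, and the barrier should resemble that of the unsubstituted ring. For the overall energy, the forecaster argued that two carbon-sulfur bonds would be traded for one further carbon-carbon pi bond and for sulfur dioxide, which would be no gain in bonding over the starting ring. It reasoned that the two groups on adjacent carbons would twist the diene out of planarity and cost some conjugation. The step should therefore be uphill in electronic energy.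

Energies are given in electronic energy at ωB97M-V/def2-TZVP//B3LYP-D3(BJ)/def2-SVP in the gas phase, unless something else is named, and a barrier is counted from the reactant at its lowest located minimum.

The calculation finds a barrier of 33.8 kcal/mol in electronic energy above the reactant at its lowest located minimum at ωB97M-V/def2-TZVP//B3LYP-D3(BJ)/def2-SVP in the gas phase. The blind forecast of 35.0 kcal/mol for the barrier in electronic energy above the reactant at its lowest located minimum at ωB97M-V/def2-TZVP//B3LYP-D3(BJ)/def2-SVP in the gas phase came out 1.2 kcal/mol too high, which counts as a hit.

Zero-point motion enters next and gives a barrier of 32.0 kcal/mol in electronic energy with zero-point energy above the reactant at its lowest located minimum at ωB97M-V/def2-TZVP//B3LYP-D3(BJ)/def2-SVP in the gas phase. Thermal terms then give a barrier of 32.2 kcal/mol in enthalpy above the reactant at its lowest located minimum at ωB97M-V/def2-TZVP//B3LYP-D3(BJ)/def2-SVP in the gas phase.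

The free energy of activation is the free-energy difference between the saddle point and the starting minimum, the quantity that enters the rate of the step. Its value here is a barrier of 31.8 kcal/mol in free energy (harmonic, 1 atm) above the reactant at its lowest located minimum at ωB97M-V/def2-TZVP//B3LYP-D3(BJ)/def2-SVP in the gas phase. Going from electronic energy to free energy (harmonic, 1 atm) at B3LYP-D3(BJ)/def2-SVP in the gas phase lowers the barrier, counted from the reactant at its lowest located minimum, by 2.0 kcal/mol. The treatment of the low modes yields a barrier of 31.8 kcal/mol in free energy (low modes after Grimme, 1 atm) above the reactant at its lowest located minimum at ωB97M-V/def2-TZVP//B3LYP-D3(BJ)/def2-SVP in the gas phase. A change of standard state yields a barrier of 31.8 kcal/mol in free energy (harmonic, 1 M) above the reactant at its lowest located minimum at ωB97M-V/def2-TZVP//B3LYP-D3(BJ)/def2-SVP in the gas phase. Both changes applied at once yield a barrier of 31.8 kcal/mol in free energy (low modes after Grimme, 1 M) above the reactant at its lowest located minimum at ωB97M-V/def2-TZVP//B3LYP-D3(BJ)/def2-SVP in the gas phase.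

The count has one further starting point, the minimum that the path itself reaches on the reactant side. Here the climb measures a barrier of 33.8 kcal/mol in electronic energy above the minimum at the reactant end of the path at ωB97M-V/def2-TZVP//B3LYP-D3(BJ)/def2-SVP in the gas phase.

The step leads on to the diene and sulfur dioxide. The path ends with a 12.7 kcal/mol reaction energy in electronic energy between the minima at the two ends of the path at ωB97M-V/def2-TZVP//B3LYP-D3(BJ)/def2-SVP in the gas phase. The same two ends show a 0.9 kcal/mol reaction energy in electronic energy between the minima at the two ends of the path at B3LYP-D3(BJ)/def2-SVP in the gas phase. The separated products show a 17.1 kcal/mol reaction energy in electronic energy between the separate, relaxed molecules of the two sides at ωB97M-V/def2-TZVP//B3LYP-D3(BJ)/def2-SVP in the gas phase. The blind forecast of 12.0 kcal/mol for the reaction energy in electronic energy between the separate, relaxed molecules of the two sides at ωB97M-V/def2-TZVP//B3LYP-D3(BJ)/def2-SVP in the gas phase came out 5.1 kcal/mol too low.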